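On the alkene `CNC(=O)[CH:7]=[CH2:2]`, C7 bears one hydrogen and the carbonyl carbon of an amide group whose nitrogen carries a methyl group. C2, the other end of the double bond, is a methylene end with two hydrogens. The second molecule, `[CH:9]#[N+:8][NH-:1]`, is a chain of three heavy atoms: C9 bears one hydrogen, N8 in the middle bears the formal positive charge and is bonded to C9 and N1 alone, and N1 at the other end bears one hydrogen and the formal negative charge.

What becomes of these two molecules? Drawn in full, the step is `[CH:9]#[N+:8][NH-:1].CNC(=O)[CH:7]=[CH2:2]>>CNC(=O)[C@@H:7]1[NH:1][N:8]=[CH:9][CH2:2]1`. The step drawn here, read from left to right, is a 1,3-dipolar cycloaddition of a nitrile imine to an alkene.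

Which bonds are new? Two bonds form, both between the two molecules. C9-C2 joins the carbon end of the three-atom chain to the methylene end of the alkene. N1-C7 joins the nitrogen end of the chain to the carbon that bears the amide group.

What happens to the bonds already present? C2-C7 drops to a single bond. C9-N8, a triple bond as drawn, drops to a double bond. The drawing shows no hydrogen passing from one atom to another, and the amide group stays as it was.

What is new in the product `CNC(=O)[C@@H:7]1[NH:1][N:8]=[CH:9][CH2:2]1`? It has a five-membered ring, made up of C7, N1, N8, C9 and C2, and it carries no formal charges. C7 is now a stereocentre, bearing the amide group, one hydrogen, N1 and C2. N1 keeps its hydrogen, C2 is a ring methylene, and C9 keeps its hydrogen and is double-bonded to N8.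

Counted from the separated molecules: electronic energies, gas phase, geometries from B3LYP-D3(BJ)/def2-SVP throughout. At B3LYP-D3(BJ)/def2-SVP this step's barrier is 2.9 kcal/mol, at ωB97M-V/def2-TZVP 6.0 kcal/mol: a move by +3.1 kcal/mol. Among the 173 steps of its class computed alike the median move is +3.7 kcal/mol; between +3.0 kcal/mol and +5.3 kcal/mol lie eight of ten: this step lies inside that span. In eight of ten or more of these steps the class's median, added to the barrier at B3LYP-D3(BJ)/def2-SVP, gave the barrier at ωB97M-V/def2-TZVP to within 1.6 kcal/mol: on a next step of the class computed alike allow for that much. On this step itself 2.9 kcal/mol with the median added gives 6.6 kcal/mol, 0.6 kcal/mol from the 6.0 kcal/mol at ωB97M-V/def2-TZVP: within that allowance.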